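`COCN1[CH2:5][CH:6]=[CH:8][CH2:9]1>>COCn1[cH:5][cH:6][cH:8][cH:9]1.[H][H]`

`CCN1[CH2:5][CH:6]=[CH:8][CH2:9]1>>CCn1[cH:5][cH:6][cH:8][cH:9]1.[H][H]`

Each of the two reactions drawn here, read from left to right, is a loss of dihydrogen from a five-membered ring (a 1,4-elimination across the ring).

What stays the same in the methoxymethyl member and the ethyl member is the ring: a dihydropyrrole made of the ring nitrogen and four carbons, C5, C6, C8 and C9. C5 and C9 are the two methylene carbons bonded to the nitrogen, and C6 and C8 carry the double bond. In both members, the H5-C5 and C9-H9 bonds break and the H5-H9 bond forms. Drawn with alternating bonds, the product ring has C5-C6 and C8-C9 as double bonds and C6-C8 as a single bond. The one group that is changed stands on the ring nitrogen: a methoxymethyl group in the methoxymethyl member, an ethyl group in the ethyl member. That nitrogen is next to C5 and C9, and the group has no bond that forms or breaks. The products are dihydrogen and a pyrrole that keeps the group on its nitrogen.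

Every barrier below is computed at B3LYP-D3(BJ)/def2-SVP in the gas phase; both kinds of energy are asked on one set of geometries, optimised at B3LYP-D3(BJ)/def2-SVP, with the harmonic frequencies from there; which barrier is the lower is said only for gaps over 1.0 kcal/mol; for either member a barrier is the height above the reactant at its lowest located minimum; the free energies are for 298.15 K, each molecule taken as an ideal gas at 1 atm. For the methoxymethyl member the barrier in electronic energy is 47.8 kcal/mol, for the ethyl member it is 45.5 kcal/mol; the gap is 2.3 kcal/mol, and the lower barrier is the ethyl member's. In free energy one finds a barrier of 43.9 kcal/mol for the methoxymethyl member and of 41.4 kcal/mol for the ethyl member, a gap of 2.5 kcal/mol with the ethyl member as the lower. The change from electronic energy to free energy moves the methoxymethyl member's barrier by -3.9 kcal/mol and the ethyl member's by -4.1 kcal/mol; the gap between the two, counted as the ethyl member's barrier less the methoxymethyl member's, changes from -2.3 kcal/mol to -2.5 kcal/mol, by 0.2 kcal/mol. Across 213 counted pairs of 178 reactions in this class, the median size of a barrier's move is 4.1 kcal/mol, that of a gap's move 0.3 kcal/mol; 0.6 kcal/mol or less holds for eight of ten gaps; where the gap is called in electronic energy, in 60 pairs, the order holds in free energy in 41, turns in none and is too close to call in 19; this pair is one of those counted. As for a further pair of this class, the gap in electronic energy carries over to free energy as it is, within 0.6 kcal/mol in eight cases of ten; against a gap's 0.3 kcal/mol, a barrier's own median move is 4.1 kcal/mol: twice as much or more; what is counted is how the change of the kind of energy carries through a pair, not the error of the harmonic treatment. Worked on this pair: a move of 0.2 kcal/mol, within the 0.6 kcal/mol that eight of ten keep; the order of the two holds, with the ethyl member the lower in electronic energy as in free energy.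

How often such an estimate holds was counted on some computed cases of the class; for further cases it may hold less often.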